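`c1coc([C:4]2=[CH:5][CH2:3][S:6][CH:2]=[CH:8]2)c1`

Notes for later. The bond to break is S6-C3 in `c1coc([C:4]2=[CH:5][CH2:3][S:6][CH:2]=[CH:8]2)c1>>c1coc(/[C:4](=[CH:8]/[CH:2]=[S:6])[CH:5]=[CH2:3])c1`, and nothing in the drawing forms a bond between atoms that were unconnected. S6-C2 rises to a double bond. C3-C5 rises to a double bond. C4-C8 rises to a double bond. C5-C4 drops to a single bond, and C8-C2 drops to a single bond. The ring as drawn has six atoms, C4, C5, C3, S6, C2 and C8, and C4 carries the furan ring.

As drawn, from left to right, this step is a six-electron ring opening of a 2H-thiopyran, in which the bond from sulfur to the saturated ring carbon breaks, to an open-chain thiocarbonyl compound with a cis middle double bond.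

The saddle point and the minima on both sides were optimised at B3LYP-D3(BJ)/def2-SVP in gas phase. Every other level here is a single point on those structures. How high is the saddle point above the ring form? How far does that number differ from level to level? And what lies between the two ends of the path?

Unless something else is named, an energy here is an electronic energy at B3LYP-D3(BJ)/def2-SVP in the gas phase and a barrier is counted from the reactant at its lowest located minimum.

Shifts come before values, to keep them straight. The first single point keeps the functional of the geometry and changes the basis set: with B3LYP-D3(BJ)/def2-SVP as the reference, B3LYP-D3(BJ)/def2-TZVP//B3LYP-D3(BJ)/def2-SVP moves the barrier, counted from the reactant at its lowest located minimum, by no more than 0.5 kcal/mol, in electronic energy in the gas phase: the two values count as about the same. The second single point changes both: with B3LYP-D3(BJ)/def2-SVP as the reference, M06-2X/def2-TZVP//B3LYP-D3(BJ)/def2-SVP gives a barrier, counted from the reactant at its lowest located minimum, that is 7.3 kcal/mol higher, in electronic energy in the gas phase. The third keeps the basis set of the geometry and changes the functional: with B3LYP-D3(BJ)/def2-SVP as the reference, ωB97X-D/def2-SVP//B3LYP-D3(BJ)/def2-SVP gives a barrier, counted from the reactant at its lowest located minimum, that is 6.7 kcal/mol higher, in electronic energy in the gas phase. The fourth changes both again: with B3LYP-D3(BJ)/def2-SVP as the reference, ωB97X-D/def2-TZVP//B3LYP-D3(BJ)/def2-SVP gives a barrier, counted from the reactant at its lowest located minimum, that is 7.7 kcal/mol higher, in electronic energy in the gas phase.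

Now the values themselves, in that same order, with the geometry's own level at the head. For the step as drawn, one set of structures, the saddle point and the minima on both sides as optimised at B3LYP-D3(BJ)/def2-SVP, gives a barrier in electronic energy above the reactant at its lowest located minimum in the gas phase of 21.9 kcal/mol at B3LYP-D3(BJ)/def2-SVP, 22.4 kcal/mol at B3LYP-D3(BJ)/def2-TZVP, 29.2 kcal/mol at M06-2X/def2-TZVP, 28.6 kcal/mol at ωB97X-D/def2-SVP and 29.6 kcal/mol at ωB97X-D/def2-TZVP.

The other end of the path still needs its numbers: the open chain `C=C/C(=C\C=S)c1ccco1` set against the ring `C1=CC(c2ccco2)=CCS1`. The geometry's own level has a reaction energy that comes to 14.1 kcal/mol in electronic energy between the reactant and the product, each at its lowest located minimum at B3LYP-D3(BJ)/def2-SVP in the gas phase. The first single point comes with a reaction energy that comes to 13.5 kcal/mol in electronic energy between the reactant and the product, each at its lowest located minimum at B3LYP-D3(BJ)/def2-TZVP//B3LYP-D3(BJ)/def2-SVP in the gas phase. The second brings a reaction energy that comes to 18.2 kcal/mol in electronic energy between the reactant and the product, each at its lowest located minimum at M06-2X/def2-TZVP//B3LYP-D3(BJ)/def2-SVP in the gas phase. The third has a reaction energy that comes to 18.7 kcal/mol in electronic energy between the reactant and the product, each at its lowest located minimum at ωB97X-D/def2-SVP//B3LYP-D3(BJ)/def2-SVP in the gas phase. Closing the series, the fourth has a reaction energy that comes to 18.5 kcal/mol in electronic energy between the reactant and the product, each at its lowest located minimum at ωB97X-D/def2-TZVP//B3LYP-D3(BJ)/def2-SVP in the gas phase.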